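Notes to self on one rearrangement, `C[C@:1]1([O:9][C:7]#N)O[NH:6]1>>C[C:1](O[NH:6][C:7]#N)=[O:9]`.

What sits where, read off the drawing of `C[C@:1]1([O:9][C:7]#N)O[NH:6]1`. C1 is a ring carbon of a three-membered ring made of C1, an unlabelled oxygen and N6. N6 carries one hydrogen. C1 also carries a methyl group and the exocyclic oxygen O9. O9 is bonded to C7, and C7 is the carbon of a cyano group. So C1 has four different neighbours: methyl carbon, ring oxygen, N6 and O9.

Now the product, `C[C:1](O[NH:6][C:7]#N)=[O:9]`. The ring oxygen is bonded to both C1 and N6, as in the reactant, but the three-membered ring is gone. N6-C1 breaks. C7-O9 breaks. N6-C7 forms, so the cyano group sits on nitrogen in the product. C1-O9 rises to a double bond. The reacting atoms C1, O9, C7 and N6 make a ring of four atoms at the saddle point. The methyl group, the ring oxygen and the cyano nitrogen keep their bonds as drawn.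

What would one guess from the drawings alone? The forecaster reasoned that cleavage of the ring bond between carbon and nitrogen opens the small ring and creates the carbonyl group. It reasoned that the lone pair on N6 could attack the cyano carbon while the ring bond loosens. The forecaster thought that the methyl group and the ring oxygen would support positive character at C1. The forecaster concluded that the barrier should be below that of an unassisted four-centre shift. For the geometry, the forecaster pictured the ring bond as largely broken at the saddle point, since it thought that bond weak to begin with. The new bond from nitrogen to the cyano carbon was expected to be long and only beginning to form. The breaking was therefore expected to be further along than the forming.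

Geometry of the saddle point next. The calculation gives lengths of 1.46 Å for N6-C1 and 1.61 Å for C7-O9 and 1.58 Å for N6-C7 at the transition state. On the ring bond: the forecast of 2.05 Å for N6-C1 was 0.59 Å too long. On the new bond: the forecast of 2.00 Å for N6-C7 was 0.42 Å too long.

How far has each bond come? A definition is needed here: by bond order is meant the Wiberg bond order in the IAO basis, by charge the IAO charge, at B3LYP-D3(BJ)/def2-SVP on the data set's geometries. For the ring bond, N6-C1 stands at 14% of its change in bond order at the transition state. For the two bonds at the cyano carbon, C7-O9 stands at 44% of its change in bond order, and N6-C7 stands at 59% of its change in bond order. The bond orders themselves say that the bond order of C7-O9 at the transition state, 0.63, is smaller than that of N6-C1, 0.83. The oxygen end of the four-membered ring shows C1-O9 with a bond order of 1.13 at the transition state. On the ring bond against the other breaking bond: at the transition state, N6-C1 is less advanced than C7-O9. On the ring bond against the forming bond: the blind forecast that N6-C1 would be further along than N6-C7 at the transition state does not hold: at the transition state, N6-C1 is less advanced than N6-C7. Averaged over the set, the three forming and breaking bonds have made 39% of their change in bond order on average at the transition state, and the transition state is early.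

Where does the charge sit in the four-membered ring? The calculation gives C1 with a charge of 0.52 e at the transition state and O9 with a charge of -0.41 e. The migrating end shows C7 with a charge of 0.23 e and N6 with a charge of -0.05 e.

Energies now, with the convention written down once: unless something else is named, an energy here is an electronic energy at B3LYP-D3/TZVP in the gas phase, and a barrier is counted from the reactant as the data set optimised it on its own. The saddle point and the energies, at B3LYP-D3/TZVP, come from the RGD1 data set, which assigned the saddle point to this reaction with a trained classifier and reports no path followed from it at a DFT level; ours, on the data set's geometries, are the bond orders and charges, at B3LYP-D3(BJ)/def2-SVP. The data set lists this step in the opposite direction: the side told here as the reactant is the one that it lists as the product, and the barrier told here is counted from the data set's own energies of the saddle point and of that side.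

How high is the climb? The calculation gives a barrier in electronic energy at B3LYP-D3/TZVP in the gas phase (above the reactant as the data set optimised it on its own) that comes to 50.4 kcal/mol. On the barrier: the blind forecast of 24.0 kcal/mol for the barrier in electronic energy at B3LYP-D3/TZVP in the gas phase (above the reactant as the data set optimised it on its own) was 26.4 kcal/mol too low. How do the two sides compare? The calculation gives a reaction energy in electronic energy at B3LYP-D3/TZVP in the gas phase (between the molecules of the two sides, each as the data set optimised it on its own) that comes to -35.2 kcal/mol. For the way back the calculation gives a reverse barrier in electronic energy at B3LYP-D3/TZVP in the gas phase (above the product as the data set optimised it on its own) that comes to 85.7 kcal/mol.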